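`[CH2:1]=[CH:8][CH:4]=[CH2:9].O=C/[CH:7]=[CH:2]/C(F)(F)F`

I hold the fixed parts in view. Both reactions start from the same diene, `[CH2:1]=[CH:8][CH:4]=[CH2:9]`, with its four carbons running C1, C8, C4, C9. Both partners carry an aldehyde group on C7, and C7 is double-bonded to C2. In both, C1-C7 and C9-C2 form and a ring of six atoms closes. C8-C4 rises to a double bond. C1-C8, C4-C9 and C7-C2 each drop to a single bond.

Now the one change. The group on C2 is trifluoromethyl in `O=C/[CH:7]=[CH:2]/C(F)(F)F` and chloro in `O=C/[CH:7]=[CH:2]/Cl`. C2 gains a bond, the new one to C9. The group therefore sits directly on a reacting atom, and C7 is the neighbour of that atom.

I have three questions. What does swapping the group do to the barrier? Which new bond responds at the transition state, the one at C2 or the one at C7? Where does each reaction end? I take them one at a time.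

I fix the convention now: energies are given in electronic energy at ωB97M-V/def2-TZVP//B3LYP-D3(BJ)/def2-SVP in the gas phase, unless something else is named, and a barrier is counted from the separated molecules. Now the barrier itself. From the trifluoromethyl member to the chloro member the barrier in electronic energy above the separated molecules at ωB97M-V/def2-TZVP//B3LYP-D3(BJ)/def2-SVP in the gas phase goes up by 4.1 kcal/mol, from 13.4 kcal/mol to 17.5 kcal/mol.

Next come the two transition states. I need a measure of progress along each bond. Here, by bond order is meant the Wiberg bond order in the IAO basis, at B3LYP-D3(BJ)/def2-SVP.

The group stands on C2. The bond to ask about now is C9-C2. C9-C2 at the transition state of the trifluoromethyl member, 2.14 Å, is longer than that bond at the transition state of the chloro member, 2.09 Å.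

Then I turn to the bond at the neighbouring atom, C1-C7, and to how far each new bond has come. The two members are about the same in the C1-C7 distance, the share of its change in bond order that C1-C7 has made and the share of its change in bond order that C9-C2 has made, all at the transition state.

Now I look inside each member in turn. C9-C2 is further along than C1-C7 at the transition state of the trifluoromethyl member, and C9-C2 at the transition state of the trifluoromethyl member, 2.14 Å, is shorter than C1-C7, 2.49 Å. C9-C2 is further along than C1-C7 at the transition state of the chloro member, and C1-C7 at the transition state of the chloro member, 2.48 Å, is longer than C9-C2, 2.09 Å.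

Where on the path do these saddle points sit? The transition state is early in both members.

Now the third question, the far end of the step. I compare the two sides of each reaction. The reaction energy in electronic energy between the separate, relaxed molecules of the two sides at ωB97M-V/def2-TZVP//B3LYP-D3(BJ)/def2-SVP in the gas phase for the chloro member, -47.4 kcal/mol, is higher than that for the trifluoromethyl member, -49.8 kcal/mol.

One pair of barriers remains. The barrier in electronic energy above the separated molecules at B3LYP-D3(BJ)/def2-SVP in the gas phase for the chloro member, 10.7 kcal/mol, is higher than that for the trifluoromethyl member, 6.0 kcal/mol.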